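Structures first, then energies. `CCC[C@H:2]([CH:6]=[CH2:1])[N+:9](C)(C)[O-:7]>>CCC/[CH:2]=[CH:6]\[CH2:1][O:7][N:9](C)C`

I start at C2. It carries a propyl group, a hydrogen, a vinyl group built from C6 and C1, and N9. N9 carries two methyl groups and O7. N9 has a positive formal charge and O7 a negative one. C1 is the methylene end of the vinyl group, and on the left it has no bond to oxygen.

Now the right side. O7 sits on C1 and stays bonded to N9. Both formal charges are gone. The chain now runs from the propyl group through C2 and C6 to C1. So C1-O7 forms and C2-N9 breaks. C1-C6 drops to a single bond, and C6-C2 rises to a double bond.

The step drawn here, read from left to right, is a [2,3]-Meisenheimer rearrangement of an allylic amine oxide.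

I write down what is open. How high is the barrier? From which point do I count it? What happens to the number when the structures stay and the level changes? What does a continuum around the molecule do to it? Where does the step end?

I settle the terms now: here the level is ωB97M-V/def2-TZVP//B3LYP-D3(BJ)/def2-SVP in the gas phase, energies are told in electronic energy and a barrier is measured from the reactant at its lowest located minimum, save where something else is named. The step has a barrier that comes to 24.8 kcal/mol in electronic energy above the reactant at its lowest located minimum at ωB97M-V/def2-TZVP//B3LYP-D3(BJ)/def2-SVP in the gas phase.

From where do I count? One molecule reacts here, so there are no two partners to separate. Still, I have a second starting point to look at. The same saddle point also carries a barrier that comes to 21.7 kcal/mol in electronic energy above the minimum at the reactant end of the path at ωB97M-V/def2-TZVP//B3LYP-D3(BJ)/def2-SVP in the gas phase.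

Next comes the level of theory. Keeping the structures of the saddle point and of the minima on both sides as B3LYP-D3(BJ)/def2-SVP gave them, the barrier in electronic energy above the reactant at its lowest located minimum in the gas phase is 13.6 kcal/mol at B3LYP-D3(BJ)/def2-SVP, 24.3 kcal/mol at M06-2X/6-31G(d), 23.1 kcal/mol at ωB97X-D/6-311+G(d,p) and 24.8 kcal/mol at ωB97M-V/def2-TZVP.

I take the shifts one at a time. With B3LYP-D3(BJ)/def2-SVP as the reference, M06-2X/6-31G(d)//B3LYP-D3(BJ)/def2-SVP gives a barrier, counted from the reactant at its lowest located minimum, that is 10.7 kcal/mol higher, in electronic energy in the gas phase. On to the next one: with B3LYP-D3(BJ)/def2-SVP as the reference, ωB97X-D/6-311+G(d,p)//B3LYP-D3(BJ)/def2-SVP gives a barrier, counted from the reactant at its lowest located minimum, that is 9.5 kcal/mol higher, in electronic energy in the gas phase.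

Last, I put a continuum around the molecule. Going from the gas phase to a conductor-like polarizable continuum model of acetonitrile at B3LYP-D3(BJ)/def2-SVP, in electronic energy, raises the barrier, counted from the reactant at its lowest located minimum, by 4.7 kcal/mol. Same medium, other model: going from the gas phase to the SMD (solvation model based on density) continuum model of acetonitrile at B3LYP-D3(BJ)/def2-SVP, in electronic energy, raises the barrier, counted from the reactant at its lowest located minimum, by 3.2 kcal/mol. Now the other medium: going from the gas phase to a conductor-like polarizable continuum model of toluene at B3LYP-D3(BJ)/def2-SVP, in electronic energy, raises the barrier, counted from the reactant at its lowest located minimum, by 2.6 kcal/mol. And its second model: going from the gas phase to the SMD (solvation model based on density) continuum model of toluene at B3LYP-D3(BJ)/def2-SVP, in electronic energy, raises the barrier, counted from the reactant at its lowest located minimum, by 1.2 kcal/mol.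

One question remains: where does the step lead? The step shows a reaction energy that comes to -15.0 kcal/mol in electronic energy between the minima at the two ends of the path at ωB97M-V/def2-TZVP//B3LYP-D3(BJ)/def2-SVP in the gas phase. It also shows a reaction energy that comes to -18.5 kcal/mol in electronic energy between the minima at the two ends of the path at B3LYP-D3(BJ)/def2-SVP in the gas phase.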